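`C[c:2]1[n:11][n:3][cH:9][n:7][n:6]1.N#C/[CH:5]=[CH:1]/C(F)(F)F`

We have two bonds to make, C2-C1 and C9-C5, and we write the whole reaction on the board: `C[c:2]1[n:11][n:3][cH:9][n:7][n:6]1.N#C/[CH:5]=[CH:1]/C(F)(F)F>>C[C@@:2]12[N:11]=[N:3][C@@H:9]([N:7]=[N:6]1)[C@H:5](C#N)[C@H:1]2C(F)(F)F`. As drawn, from left to right, this step is a Diels-Alder reaction of an azine with an alkene or allene. Let us read the left side. The six-membered ring carries its methyl group on C2 and its hydrogen on C9, and these two carbons stand opposite each other across the ring. On the alkene, C5 bears the cyano group and C1 bears the trifluoromethyl group.

Nothing is broken outright as drawn; the bonds in question change their order. C1-C5 drops to a single bond. C2-N6, N7-C9, C2-N11 and N3-C9 each drop to a single bond. N6-N7 and N11-N3 each rise to a double bond. On the right side, three bridges of two atoms each join C2 and C9: N11 and N3, N6 and N7, C1 and C5.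

We have the saddle point and the minima on both sides optimised at B3LYP-D3(BJ)/def2-SVP, and every other level is a single point on those geometries. How high is the barrier to this saddle point? How far does that number differ from one level to another? For what we write on the board, the level is B3LYP-D3(BJ)/def2-SVP in the gas phase, the energies are given in electronic energy and a barrier is counted from the separated molecules, unless something else is named.

We start with the shifts and take the other levels by name. In the calculation, going from B3LYP-D3(BJ)/def2-SVP to M06-2X/def2-TZVP//B3LYP-D3(BJ)/def2-SVP, in electronic energy in the gas phase, raises the barrier, counted from the separated molecules, by 4.5 kcal/mol. Now the next functional on the board: going from B3LYP-D3(BJ)/def2-SVP to PBE0-D3(BJ)/def2-SVP//B3LYP-D3(BJ)/def2-SVP, in electronic energy in the gas phase, lowers the barrier, counted from the separated molecules, by 3.2 kcal/mol. The last functional comes with two basis sets. With the first of them, going from B3LYP-D3(BJ)/def2-SVP to ωB97X-D/def2-SVP//B3LYP-D3(BJ)/def2-SVP, in electronic energy in the gas phase, raises the barrier, counted from the separated molecules, by 3.3 kcal/mol. With the second, going from B3LYP-D3(BJ)/def2-SVP to ωB97X-D/def2-TZVP//B3LYP-D3(BJ)/def2-SVP, in electronic energy in the gas phase, raises the barrier, counted from the separated molecules, by 8.2 kcal/mol.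

So what are the barriers themselves? As computed, with the saddle point and the minima on both sides kept as optimised at B3LYP-D3(BJ)/def2-SVP, the barrier in electronic energy above the separated molecules in the gas phase comes to 16.7 kcal/mol at B3LYP-D3(BJ)/def2-SVP, 21.2 kcal/mol at M06-2X/def2-TZVP, 13.5 kcal/mol at PBE0-D3(BJ)/def2-SVP, 20.0 kcal/mol at ωB97X-D/def2-SVP and 24.9 kcal/mol at ωB97X-D/def2-TZVP.

We turn to the two ends of the path. How much energy separates the left side of the board from the right? We begin at the geometry's own level with a -17.1 kcal/mol reaction energy in electronic energy between the separate, relaxed molecules of the two sides at B3LYP-D3(BJ)/def2-SVP in the gas phase. In the same order of levels, next comes a -17.9 kcal/mol reaction energy in electronic energy between the separate, relaxed molecules of the two sides at M06-2X/def2-TZVP//B3LYP-D3(BJ)/def2-SVP in the gas phase. Then we write down a -26.2 kcal/mol reaction energy in electronic energy between the separate, relaxed molecules of the two sides at PBE0-D3(BJ)/def2-SVP//B3LYP-D3(BJ)/def2-SVP in the gas phase. The two remaining entries on the board are a -22.3 kcal/mol reaction energy in electronic energy between the separate, relaxed molecules of the two sides at ωB97X-D/def2-SVP//B3LYP-D3(BJ)/def2-SVP in the gas phase and a -16.5 kcal/mol reaction energy in electronic energy between the separate, relaxed molecules of the two sides at ωB97X-D/def2-TZVP//B3LYP-D3(BJ)/def2-SVP in the gas phase.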